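`CC(C)C/[C:3](=[CH:4]/[O:7][C:9](C)=O)[C:6](C)=[O:8]`

Both reactants are built alike. C4 carries a hydrogen and the oxygen O7, and O7 is bound to the acyl carbon C9. C3 is double-bonded to C4, and C6 is a ketone carbon with a methyl group and the carbonyl oxygen O8. The isobutyl member is drawn as `CC(C)C/[C:3](=[CH:4]/[O:7][C:9](C)=O)[C:6](C)=[O:8]>>CC(C)C/[C:3]([CH:4]=[O:7])=[C:6](\C)[O:8][C:9](C)=O`, and the dimethoxymethyl member as `COC(OC)/[C:3](=[CH:4]/[O:7][C:9](C)=O)[C:6](C)=[O:8]>>COC(OC)/[C:3]([CH:4]=[O:7])=[C:6](\C)[O:8][C:9](C)=O`. In each, O8-C9 forms and O7-C9 breaks, so the acyl group passes from one oxygen to the other. C4-O7 rises to a double bond and C3-C4 drops to a single bond, while C6-C3 rises to a double bond and O8-C6 drops to a single bond.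

The one change sits on C3, the carbon between C4 and C6: an isobutyl group in one member, a dimethoxymethyl group in the other. Each group is attached to C3, and C3 is two bonds from both oxygens that exchange the acyl group.

The forecaster pictured the migrating acetyl as electron poor between its two oxygens. The forecaster reasoned that the chain from O7 to O8 would carry the negative charge. Any group on C3 should act on that chain through its electronic pull. The isobutyl group should neither stabilize nor destabilize the charge to any degree. The two oxygens of the dimethoxymethyl group should draw electron density from C3 by induction and stabilize the charge. Their lone pairs might also offer the migrating carbon a little electrostatic comfort. The forecaster expected a modest effect, with the dimethoxymethyl member somewhat easier to rearrange.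

Energies are given in electronic energy at ωB97M-V/def2-TZVP//B3LYP-D3(BJ)/def2-SVP in the gas phase, unless something else is named, and a barrier is counted from the reactant at its lowest located minimum. On the direction of the effect: the blind forecast that the dimethoxymethyl member would have the lower barrier holds: the barrier in electronic energy above the reactant at its lowest located minimum at ωB97M-V/def2-TZVP//B3LYP-D3(BJ)/def2-SVP in the gas phase for the isobutyl member, 18.6 kcal/mol, is higher than that for the dimethoxymethyl member, 15.6 kcal/mol. The blind forecast of 1.5 kcal/mol for the gap by which the dimethoxymethyl member would lie below the other, both barriers taken in electronic energy above the reactant at its lowest located minimum at ωB97M-V/def2-TZVP//B3LYP-D3(BJ)/def2-SVP in the gas phase, came out 1.5 kcal/mol too small, which counts as a hit. In the calculation, the barrier in electronic energy above the reactant at its lowest located minimum at ωB97M-V/def2-TZVP//B3LYP-D3(BJ)/def2-SVP in the gas phase of the dimethoxymethyl member lies 3.0 kcal/mol below that of the isobutyl member.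

The bonds to ask about next are the two at C9, O8-C9 forming and O7-C9 breaking. The charges are IAO charges and the bond orders are of Wiberg's kind, in the IAO basis, at B3LYP-D3(BJ)/def2-SVP. For these two bonds and the three atoms they join, the two members are about the same in the share of its change in bond order that O8-C9 has made, the share of its change in bond order that O7-C9 has made, the charge on O8, the charge on O7 and the charge on C9, all at the transition state. Along the path, the transition state is central in both members.

Each step ends with an aldehyde at C4 and the acyl group on O8. For these two ends, the reaction energy in electronic energy between the separate, relaxed molecules of the two sides at ωB97M-V/def2-TZVP//B3LYP-D3(BJ)/def2-SVP in the gas phase for the isobutyl member, 3.5 kcal/mol, and that for the dimethoxymethyl member, 3.0 kcal/mol, are about the same. A second pair of barriers comes from the level of the geometries themselves: the barrier in electronic energy above the reactant at its lowest located minimum at B3LYP-D3(BJ)/def2-SVP in the gas phase for the dimethoxymethyl member, 13.2 kcal/mol, is lower than that for the isobutyl member, 16.6 kcal/mol.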